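`C[Si](C)(C)[N:7]=[N+:8]=[N-:1].N#C[CH:2]=[CH2:9]>>C[Si](C)(C)[N:7]1[N:8]=[N:1][C@@H:2](C#N)[CH2:9]1`

`FC(F)(F)c1ccc([N:7]=[N+:8]=[N-:1])cc1.N#C[CH:2]=[CH2:9]>>N#C[C@H:2]1[N:1]=[N:8][N:7](c2ccc(C(F)(F)F)cc2)[CH2:9]1`

Taken from left to right as drawn, the one reaction is a 1,3-dipolar cycloaddition of an azide to an alkene and so is the other.

Acrylonitrile stands on the left-hand side of both reactions, with the same labels in each: C2 bears the cyano group and C9 is the methylene end. The other molecule on the left is an azide, a chain of N7, N8 and N1 in which N8 is formally positive and N1 formally negative. The trimethylsilyl member starts from trimethylsilyl azide, the 4-(trifluoromethyl)phenyl member from the corresponding aryl azide. On the right-hand side of each reaction stands a single neutral molecule, built on a ring of five atoms: N7, N8, N1, C2 and C9. This ring has two bonds that the left-hand side lacks: N7-C9 forms, and N1-C2 forms. N7-N8 drops to a single bond, and C9-C2 drops to a single bond. The formal charges on N8 and N1 are gone.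

The one group that is changed is the substituent on N7. In the trimethylsilyl member it is joined to N7 through silicon; in the 4-(trifluoromethyl)phenyl member it is joined through a ring carbon. On both sides of each reaction this group sits on N7, which is itself an atom whose bonds change. The trifluoromethyl group lies further off, on the ring carbon para to the one bonded to N7.

At neither level is a structure relaxed again: reactants and products stand as optimised at B3LYP-D3(BJ)/def2-SVP; two reaction energies within 1.0 kcal/mol of each other are too close to call; otherwise the more negative one is named as the lower; neither the kind of energy nor the medium changes: each number is an electronic reaction energy in the gas phase; one definition serves both members: right-hand side less left-hand side, taken between the separate, relaxed molecules of the two sides.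

The trimethylsilyl member's reaction energy at M06-2X/def2-TZVP amounts to -16.5 kcal/mol, the 4-(trifluoromethyl)phenyl member's to -22.5 kcal/mol; the 4-(trifluoromethyl)phenyl member's reaction energy is the lower of the two, by 6.0 kcal/mol.

The trimethylsilyl member has a reaction energy of -19.7 kcal/mol at ωB97M-V/def2-TZVP, the 4-(trifluoromethyl)phenyl member one of -25.5 kcal/mol: the 4-(trifluoromethyl)phenyl member is lower in reaction energy by 5.8 kcal/mol.

On paper, the 4-(trifluoromethyl)phenyl member's reaction forwards and the trimethylsilyl member's backwards add up to an exchange, whose energy is the 4-(trifluoromethyl)phenyl member's reaction energy less the trimethylsilyl member's.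

As the level changes, the trimethylsilyl member's reaction energy shifts by -3.2 kcal/mol, the 4-(trifluoromethyl)phenyl member's by -3.0 kcal/mol: the difference goes from -6.0 kcal/mol to -5.8 kcal/mol, a change of 0.2 kcal/mol.

In this class, where 490 pairs of 505 reactions are counted, 0.2 kcal/mol is the median size of a difference's change, 3.4 kcal/mol that of a reaction energy's shift; in eight pairs out of ten the change is 0.4 kcal/mol or less; for the 333 pairs that can be ranked at M06-2X/def2-TZVP, the ranking at ωB97M-V/def2-TZVP is the same in 317, reversed in none and too close to call in 16; this pair was itself counted.

For a pair of the class that was not counted, the difference at M06-2X/def2-TZVP serves as the estimate at ωB97M-V/def2-TZVP, to within 0.4 kcal/mol eight times out of ten; in 317 of the 333 ranked pairs the lower member stays the same; single reaction energies are shifted at least twice as much, 3.4 kcal/mol against 0.2 kcal/mol in the median; the accuracy of either level is not what these counts test.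

This pair's own difference changes by 0.2 kcal/mol between the two settings, within the rule's 0.4 kcal/mol; at M06-2X/def2-TZVP as at ωB97M-V/def2-TZVP, the lower reaction energy belongs to the 4-(trifluoromethyl)phenyl member.

How often such an estimate holds was counted on some computed cases of the class; for further cases it may hold less often.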